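`COc1cccc([S@@:8](=O)[O:4][CH2:7][CH:6]=[CH2:9])c1>>COc1cccc([S:8](=O)([CH2:9][CH:6]=[CH2:7])=[O:4])c1`

`CC[S@@:8](=O)[O:4][CH2:7][CH:6]=[CH2:9]>>CC[S:8](=O)([CH2:9][CH:6]=[CH2:7])=[O:4]`

Read from left to right, both reactions drawn here are of one class: each is a [2,3] rearrangement of an allyl sulfinate to an allyl sulfone.

The single change between the two structures is the group on S8: a 3-methoxyphenyl ring in the 3-methoxyphenyl member, an ethyl group in the ethyl member. Each reactant is an allyl sulfinate. Its S8 carries that group, an unlabelled doubly bonded oxygen and O4, and O4 is joined to the allyl chain of C7, C6 and C9, with its double bond between C6 and C9. In both members, C9-S8 forms and C7-O4 breaks in the same step. C9-C6 drops to a single bond, while C6-C7 and O4-S8 each rise to a double bond. At the transition state the reacting atoms S8, O4, C7, C6 and C9 form a ring of five atoms. The varied group sits directly on S8, an atom that gains a bond, and is attached to it through one carbon atom. The methoxy group of the 3-methoxyphenyl member stands meta to the ring carbon bonded to S8. Each product is an allyl sulfone in which S8 bears two doubly bonded oxygens, the varied group and the allyl chain, attached through C9.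

Each structure is the one optimised at B3LYP-D3(BJ)/def2-SVP, whatever the level of its energy; a barrier means, for both members, the height above the reactant at its lowest located minimum; every barrier below is an electronic energy in the gas phase; two barriers that lie 1.0 kcal/mol or less apart count as too close to call.

The barriers at B3LYP-D3(BJ)/def2-SVP are 33.6 kcal/mol for the 3-methoxyphenyl member and 34.8 kcal/mol for the ethyl member: the 3-methoxyphenyl member has the lower barrier, by 1.2 kcal/mol.

At B3LYP-D3(BJ)/def2-TZVP the barrier is 27.8 kcal/mol for the 3-methoxyphenyl member and 27.8 kcal/mol for the ethyl member, alike to the tenth and so too close to call.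

The barriers move by -5.8 kcal/mol for the 3-methoxyphenyl member and by -7.0 kcal/mol for the ethyl member between B3LYP-D3(BJ)/def2-SVP and B3LYP-D3(BJ)/def2-TZVP; the gap, the ethyl member's barrier less the 3-methoxyphenyl member's, goes from +1.2 kcal/mol to 0.0 kcal/mol: a move of 1.2 kcal/mol.

For the 69 pairs counted in this class, which 54 reactions make up, by size, the median move is 6.5 kcal/mol for a barrier and 0.7 kcal/mol for a gap, and eight gaps of ten move by 1.1 kcal/mol or less; taken over the 43 pairs whose gap is called at B3LYP-D3(BJ)/def2-SVP: the same order at B3LYP-D3(BJ)/def2-TZVP in 33, the other order in none, too close to call in 10; this pair is among those counted.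

If a further pair of this class is in question, what the gap is at B3LYP-D3(BJ)/def2-SVP serves as the estimate at B3LYP-D3(BJ)/def2-TZVP, and eight of ten stay within 1.1 kcal/mol of that; against a gap's 0.7 kcal/mol, a barrier's own median move is 6.5 kcal/mol: twice as much or more; these numbers are on the change of level alone, not on how true either level is.

For this pair the gap's move is 1.2 kcal/mol: beyond the 1.1 kcal/mol that covers eight cases of ten; the pair's order, called at B3LYP-D3(BJ)/def2-SVP, comes too close to call at B3LYP-D3(BJ)/def2-TZVP.

How often such an estimate holds was counted on some computed cases of the class; for further cases it may hold less often.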